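`CN(C)[C@@H]1[C@@H](C=O)[C@@H:2]2[CH:1]=[N:9][C@H:6]1[N:8]=[N:7]2`

As drawn, the ring carbon next to C6 carries a dimethylamino group, the ring carbon next to C2 carries a formyl group, and C2 and C6 each bear one hydrogen: `CN(C)[C@@H]1[C@@H](C=O)[C@@H:2]2[CH:1]=[N:9][C@H:6]1[N:8]=[N:7]2>>CN(C)[C@@H]1[C@@H](C=O)[CH:2]=[CH:1][N:9]=[CH:6]1.[N:7]#[N:8]`. The step drawn here, read from left to right, is a retro-Diels-Alder loss of dinitrogen from the bridged adduct of an azine and an alkene or allene. The reactant is a bicycle with C2 and C6 as its bridgeheads. Three two-atom bridges join them: C1 and N9, double-bonded to each other; N7 and N8, also double-bonded to each other; and the two carbons that carry the substituents. C2 is bonded to C1 and N7, and C6 is bonded to N9 and N8. Two bonds break, C2-N7 and C6-N8, and N7 and N8 leave as dinitrogen, where N7-N8 is a triple bond. The other product is a six-membered ring with N9 as its one nitrogen: C2-C1 rises to a double bond, C6-N9 rises to a double bond, and N9-C1 drops to a single bond. Measured from the reactant at its lowest located minimum, the two barriers share one level, B3LYP-D3(BJ)/def2-SVP in the gas phase, which also gave geometries and harmonic frequencies; in this class one molecule passes through the saddle point. The zero-point energy is the vibrational energy left at absolute zero; the saddle point's share less the starting point's is added to the electronic barrier. A correction of -1.9 kcal/mol leads from this step's barrier of 7.0 kcal/mol in electronic energy to 5.1 kcal/mol with zero-point energy. The median of the corrections over 562 counted steps of this class is -1.9 kcal/mol; between -2.0 kcal/mol and -1.7 kcal/mol lie four of five; the step told here lies inside that range. With only the electronic barrier of a further step in hand: take off 1.9 kcal/mol, keep 0.2 kcal/mol as margin; at least four of five counted steps lay inside. Here: 5.1 kcal/mol with the median correction, 5.1 kcal/mol by the calculation: 0.0 kcal/mol apart, inside the margin.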